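The question: how high is the barrier of the step below, and what does "the barrier" mean when one saddle point can be quoted as several numbers?

In `C[C:2]1=[C:6](c2ccccc2F)[CH2:1]C[CH2:4]1>>C[C:2]1=[CH:4]C[CH:1]=[C:6]1c1ccccc1F.[H][H]`, the methyl group sits on C2 and the fluorophenyl group on C6, the two atoms of the ring double bond, while H1 stands on C1 beside C6 and H4 on C4 beside C2. The drawing demands that H1-H4 forms, that H1-C1 and C4-H4 break, that C1-C6 and C2-C4 rise to double bonds and that C6-C2 drops to a single bond. The step drawn here, read from left to right, is a loss of dihydrogen from a five-membered ring (a 1,4-elimination across the ring).

The forecaster pictured H1 and H4 approaching within bonding distance while both bonds to carbon were stretched. It reasoned that such a loss was intrinsically costly. The forecaster judged the methyl and aryl groups to be spectators at the bond-breaking centres. The forecaster thought the trade of two bonds to hydrogen and one pi bond for two new pi bonds and H1-H4 to be uphill. It expected the conjugated diene and its aryl group to recover part of that cost.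

To put numbers on this, the level is ωB97M-V/def2-TZVP//B3LYP-D3(BJ)/def2-SVP in the gas phase, the energies are given in electronic energy and a barrier is counted from the reactant at its lowest located minimum, unless something else is named. For the saddle point the calculation finds a barrier of 65.3 kcal/mol in electronic energy above the reactant at its lowest located minimum at ωB97M-V/def2-TZVP//B3LYP-D3(BJ)/def2-SVP in the gas phase. The blind forecast of 66.0 kcal/mol for the barrier in electronic energy above the reactant at its lowest located minimum at ωB97M-V/def2-TZVP//B3LYP-D3(BJ)/def2-SVP in the gas phase turned out 0.7 kcal/mol too high, which counts as a hit.

The bare electronic figure is the first rung of a ladder of energies. The next rung has a barrier of 60.3 kcal/mol in electronic energy with zero-point energy above the reactant at its lowest located minimum at ωB97M-V/def2-TZVP//B3LYP-D3(BJ)/def2-SVP in the gas phase. Then comes a barrier of 59.9 kcal/mol in enthalpy above the reactant at its lowest located minimum at ωB97M-V/def2-TZVP//B3LYP-D3(BJ)/def2-SVP in the gas phase. The rung after that has a barrier of 60.8 kcal/mol in free energy (harmonic, 1 atm) above the reactant at its lowest located minimum at ωB97M-V/def2-TZVP//B3LYP-D3(BJ)/def2-SVP in the gas phase. The treatment of low modes after Grimme places each vibration's entropy between that of a harmonic oscillator and that of a free rotor, the closer to the rotor the softer the vibration, while zero-point energy and enthalpy stay harmonic. That treatment leads to a barrier of 60.7 kcal/mol in free energy (low modes after Grimme, 1 atm) above the reactant at its lowest located minimum at ωB97M-V/def2-TZVP//B3LYP-D3(BJ)/def2-SVP in the gas phase. The standard state is the last thing varied, with a barrier of 60.8 kcal/mol in free energy (harmonic, 1 M) above the reactant at its lowest located minimum at ωB97M-V/def2-TZVP//B3LYP-D3(BJ)/def2-SVP in the gas phase and a barrier of 60.7 kcal/mol in free energy (low modes after Grimme, 1 M) above the reactant at its lowest located minimum at ωB97M-V/def2-TZVP//B3LYP-D3(BJ)/def2-SVP in the gas phase.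

Where does the count begin? The left side of the drawing holds one molecule, and the end of the path is a starting point of its own. From there the count stands at a barrier of 65.3 kcal/mol in electronic energy above the minimum at the reactant end of the path at ωB97M-V/def2-TZVP//B3LYP-D3(BJ)/def2-SVP in the gas phase.

The step leads to the diene and dihydrogen. The path ends at a reaction energy that comes to 32.7 kcal/mol in electronic energy between the minima at the two ends of the path at ωB97M-V/def2-TZVP//B3LYP-D3(BJ)/def2-SVP in the gas phase. The geometry's own method gives a reaction energy that comes to 32.3 kcal/mol in electronic energy between the minima at the two ends of the path at B3LYP-D3(BJ)/def2-SVP in the gas phase. Full separation gives a reaction energy that comes to 33.1 kcal/mol in electronic energy between the separate, relaxed molecules of the two sides at ωB97M-V/def2-TZVP//B3LYP-D3(BJ)/def2-SVP in the gas phase. The blind forecast of 28.0 kcal/mol for the reaction energy in electronic energy between the separate, relaxed molecules of the two sides at ωB97M-V/def2-TZVP//B3LYP-D3(BJ)/def2-SVP in the gas phase turned out 5.1 kcal/mol too low.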